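What the forecaster had was the drawing of the step, the bonds that change, the level and the medium; no number of the calculation was in view. The step as drawn is `Fc1ccc(c(c1)F)-c1c2n(cc(F)c(N3CC[C@@H](C3)[N:8](CCC[CH2:7][Br:3])[C@@H](CC(O)=O)C)n2)c(c(c1)C(O)=O)=O>>c1(F)cn2c(nc1N1C[C@@H]([N+:8]3(CCC[CH2:7]3)[C@@H](CC(=O)O)C)CC1)c(cc(c2=O)C(O)=O)-c1ccc(F)cc1F.[Br-:3]`. As drawn, the step is a ring closure in which an amine displaces bromide from its own chain. In the reactant, N8 carries a chain of four carbons, and the terminal carbon C7 of that chain bears Br3. The product `OC(C[C@@H](C)[N+:8]1(CCC[CH2:7]1)[C@@H]1CN(CC1)c1nc2n(cc1F)c(=O)c(cc2-c1c(cc(F)cc1)F)C(O)=O)=O` contains a five-membered ring with a formal positive charge on nitrogen, and bromide stands apart as `[Br-:3]`. N8-C7 forms and C7-Br3 breaks.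

From these structures the forecaster reasoned that a neutral molecule gives a cation and a bromide anion here. It reasoned that separating these charges in the gas phase should push the barrier up. The forecaster expected closure of a five-membered ring to cost little entropy. It assumed that an electron-rich nitrogen and a good leaving group on a primary carbon would lower the barrier as well. The forecaster argued that N8 would have to pyramidalize further as its fourth bond forms. It expected the short tether to bend N8, C7 and Br3 away from a line and to weaken orbital overlap. The forecaster judged that these effects would balance at a single figure for the free energy barrier. For the transition state it expected a late structure, with C7-Br3 stretched well beyond its normal length and N8-C7 fairly short.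

OrbMol v2 (a neural network potential) yielded both energies and geometries. Counting starts at the starting minimum, in gas-phase free energy (298 K, 1 atm, low modes treated after Grimme). For the step as drawn, the calculation arrives at a barrier that comes to 31.4 kcal/mol. The blind guess of 23.0 kcal/mol for the barrier lay 8.4 kcal/mol too low. The same step carries a reaction energy of 7.4 kcal/mol between the path's two minima, with the products still together as an ion pair. The path began from one starting conformer.

Geometry and bonding come next. The Wiberg bond orders were computed with GFN2-xTB. The transition state pairs N8-C7 with a bond order of 0.37 at the transition state with C7-Br3 with a bond order of 0.51. For the bond to bromine, the reactant has a C7-Br3 length of 1.95 Å in the path's first minimum. The optimised transition state has a C7-Br3 separation of 2.56 Å at the saddle. The forecast of 2.50 Å for C7-Br3 lay 0.06 Å too short. Now the bond to nitrogen. In the product the computed structure has N8-C7 at 1.54 Å at the path's end. The transition state shows N8-C7 of length 1.98 Å in the transition state. The guess of 2.05 Å for N8-C7 came out 0.07 Å too long. The potential approximates ωB97M-V in def2-TZVPD. The reaction energy is uphill only because nothing solvates the ions in the gas phase: in a polar solvent such a ring closure runs downhill, to the ammonium salt.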